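I start with the drawn reactant, `CC(=O)N(C)[C:3]1=[CH:4][C@@H:2]2CC[C@H:7]1[C:1]2=[O:8]`. C3 carries an amide nitrogen, and that nitrogen bears a methyl group and an acetyl group. C3 is double-bonded to C4. C1 is a ketone carbon with O8 on it, and it is bonded to both C2 and C7. C2 and C7 are also linked by a chain of two methylene groups. The other side of the step is `CC(=O)N(C)C1=CCCC=C1` and `[C-]#[O+]`, which is carbon monoxide.

I commit to the bond list. C2-C1 breaks. C7-C1 breaks. C2-C4 rises to a double bond. C3-C7 rises to a double bond. C4-C3 drops to a single bond. C1 leaves with O8, and C1-O8 rises to a triple bond.

Now I turn to the energy. The saddle point and the minima on both sides were optimised at B3LYP-D3(BJ)/def2-SVP, in gas phase. Every other level here is a single point on those geometries. I have two questions. How high is this saddle point? How far does that number differ from level to level? I fix the convention: unless something else is named, an energy here is an electronic energy at B3LYP-D3(BJ)/def2-SVP in the gas phase, and a barrier is counted from the reactant at its lowest located minimum.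

I take the shifts now. In electronic energy in the gas phase, the change from B3LYP-D3(BJ)/def2-SVP to B3LYP/6-31G(d)//B3LYP-D3(BJ)/def2-SVP moves the barrier, counted from the reactant at its lowest located minimum, by 0.9 kcal/mol, which counts as about the same. Next I look at the dispersion term, and at B3LYP-D3(BJ)/def2-SVP, in electronic energy, the D3(BJ) dispersion term moves the barrier, counted from the reactant at its lowest located minimum, by 0.8 kcal/mol, which counts as about the same.

With the shifts written down, I go to the barriers themselves. With the saddle point and the minima on both sides kept as optimised at B3LYP-D3(BJ)/def2-SVP, the barrier in electronic energy above the reactant at its lowest located minimum in the gas phase comes to 32.7 kcal/mol at B3LYP-D3(BJ)/def2-SVP, 31.8 kcal/mol at B3LYP/6-31G(d) and 33.5 kcal/mol at B3LYP/def2-SVP.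

Now the balance of the step, from the reactant to the diene and carbon monoxide. I write down a reaction energy in electronic energy between the separate, relaxed molecules of the two sides at B3LYP-D3(BJ)/def2-SVP in the gas phase that comes to 10.4 kcal/mol. Beside it I set a reaction energy in electronic energy between the separate, relaxed molecules of the two sides at B3LYP/6-31G(d)//B3LYP-D3(BJ)/def2-SVP in the gas phase that comes to 5.9 kcal/mol. I add a reaction energy in electronic energy between the separate, relaxed molecules of the two sides at B3LYP/def2-SVP//B3LYP-D3(BJ)/def2-SVP in the gas phase that comes to 6.0 kcal/mol.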